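I begin with the drawing: `CC(=O)c1ccc(-c2cccc[c:2]2[N+:6]#[C-:1])cc1>>CC(=O)c1ccc(-c2cccc[c:2]2[C:1]#[N:6])cc1`. On the left, the benzene ring carbon C2 carries N6. N6 is triple-bonded to C1, and C1 has no other neighbour. N6 bears the formal positive charge and C1 the formal negative one. The ring carbon next to C2 carries a second benzene ring, and that ring has an acetyl group opposite its link. On the right, C2 carries C1, and C1 is triple-bonded to N6. Two bonds change: C2-C1 forms, and C2-N6 breaks. The step drawn here, read from left to right, is a rearrangement of an isocyanide to a nitrile.

What should the climb cost? The forecaster pictured a tight three-membered arrangement, with C1 and N6 both partly bonded to C2. It reasoned that the shift would be concerted, with no dissociation. It expected the three-centre crossing point to cost energy. It also expected the aryl ring to ease that cost by donating pi density toward C2.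

And the two ends? The forecaster reasoned that the charge-separated description of the isocyanide would disappear. It expected the nitrile triple bond to be stronger, and it expected C2-C1 to be stronger than C2-N6. It concluded that the nitrile should lie clearly below the isocyanide.

Now I need energies. What follows is electronic energy at ωB97M-V/def2-TZVP on geometries from B3LYP-D3(BJ)/def2-SVP in the gas phase wherever nothing else is named, with each barrier counted from the reactant at its lowest located minimum. I go to the saddle point, where the calculation yields a barrier of 37.3 kcal/mol in electronic energy above the reactant at its lowest located minimum at ωB97M-V/def2-TZVP//B3LYP-D3(BJ)/def2-SVP in the gas phase. On the climb, the blind forecast of 37.0 kcal/mol for the barrier in electronic energy above the reactant at its lowest located minimum at ωB97M-V/def2-TZVP//B3LYP-D3(BJ)/def2-SVP in the gas phase came out 0.3 kcal/mol too low, which counts as a hit.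

I move to the two ends of the step, which come to a -20.0 kcal/mol reaction energy in electronic energy between the separate, relaxed molecules of the two sides at ωB97M-V/def2-TZVP//B3LYP-D3(BJ)/def2-SVP in the gas phase. The blind forecast of -24.0 kcal/mol for the reaction energy in electronic energy between the separate, relaxed molecules of the two sides at ωB97M-V/def2-TZVP//B3LYP-D3(BJ)/def2-SVP in the gas phase came out 4.0 kcal/mol too low.

Next I keep the geometries and change the level. On the geometries optimised at B3LYP-D3(BJ)/def2-SVP, the saddle point's and those of the minima on both sides, the barrier in electronic energy above the reactant at its lowest located minimum in the gas phase comes to 42.6 kcal/mol at B3LYP-D3(BJ)/def2-SVP, 39.8 kcal/mol at B3LYP-D3(BJ)/def2-TZVP, 38.1 kcal/mol at PBE0-D3(BJ)/def2-TZVP, 42.4 kcal/mol at ωB97X-D/def2-SVP and 37.3 kcal/mol at ωB97M-V/def2-TZVP.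

I measure each shift from the geometry's own level. Going from B3LYP-D3(BJ)/def2-SVP to B3LYP-D3(BJ)/def2-TZVP//B3LYP-D3(BJ)/def2-SVP, in electronic energy in the gas phase, lowers the barrier, counted from the reactant at its lowest located minimum, by 2.8 kcal/mol. Next, going from B3LYP-D3(BJ)/def2-SVP to PBE0-D3(BJ)/def2-TZVP//B3LYP-D3(BJ)/def2-SVP, in electronic energy in the gas phase, lowers the barrier, counted from the reactant at its lowest located minimum, by 4.4 kcal/mol. Then, going from B3LYP-D3(BJ)/def2-SVP to ωB97X-D/def2-SVP//B3LYP-D3(BJ)/def2-SVP, in electronic energy in the gas phase, moves the barrier, counted from the reactant at its lowest located minimum, by 0.2 kcal/mol, which counts as about the same.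

Last comes the medium, and I take two solvents, each with two continuum models. Going from the gas phase to a conductor-like polarizable continuum model of acetonitrile at B3LYP-D3(BJ)/def2-SVP, in electronic energy, moves the barrier, counted from the reactant at its lowest located minimum, by 0.4 kcal/mol, which counts as about the same. Also, going from the gas phase to the SMD (solvation model based on density) continuum model of acetonitrile at B3LYP-D3(BJ)/def2-SVP, in electronic energy, moves the barrier, counted from the reactant at its lowest located minimum, by 0.0 kcal/mol, which counts as about the same. I turn to the other solvent. Going from the gas phase to a conductor-like polarizable continuum model of toluene at B3LYP-D3(BJ)/def2-SVP, in electronic energy, moves the barrier, counted from the reactant at its lowest located minimum, by 0.3 kcal/mol, which counts as about the same. And finally, going from the gas phase to the SMD (solvation model based on density) continuum model of toluene at B3LYP-D3(BJ)/def2-SVP, in electronic energy, moves the barrier, counted from the reactant at its lowest located minimum, by 0.1 kcal/mol, which counts as about the same.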